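Start with what the drawings show. The first partner, `Fc1ccc([C:1]#[N+:4][CH2-:5])cc1`, has a para-fluorophenyl ring on C1, a formally positive N4 triply bonded to C1, and a methylene end C5 that carries the formal negative charge. The second partner, `FC(F)(F)[C:7]#[CH:3]`, is a terminal alkyne. Its inner carbon C7 bears the trifluoromethyl group, and its outer carbon C3 bears only a hydrogen. The product is `Fc1ccc([C:1]2=[N:4][CH2:5][CH:3]=[C:7]2C(F)(F)F)cc1`, a five-membered ring containing one nitrogen.

Reading across the arrow, the connections are plain. C1-C7 forms, which puts the aryl-bearing carbon next to the carbon with the trifluoromethyl group. C5-C3 forms, which joins the methylene end to the unsubstituted alkyne carbon. Inside the alkyne, C7-C3 goes from a triple bond as drawn to a double bond in the ring, and so does C1-N4 in the first partner. The aryl ring and the trifluoromethyl group are carried along unchanged and end up on neighbouring ring atoms.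

That leaves several things the drawings cannot tell. How high is the climb? Where on the path does the transition state lie? How far have the two new carbon-carbon bonds come at that point? Does the ring close in one go, or is there a stop on the way?

Two conventions come before any number. For the bonding, by bond order is meant the Wiberg bond order in the IAO basis. For the energetics, energies are given in electronic energy at B3LYP-D3(BJ)/def2-SVP in the gas phase, unless something else is named, and a barrier is counted from the complex of the two partners.

Now walk the path from the reactant end. The thing to look at is the pair of gaps between the partners, C1 to C7 on one side and C5 to C3 on the other. In the calculation, at 24% of the stretch of the path in which the bonds change the electronic energy at B3LYP-D3(BJ)/def2-SVP in the gas phase is 3.3 kcal/mol above the complex of the two partners, with C1-C7 at 2.50 Å (bond order 0.17), C5-C3 at 2.53 Å (0.19). This is also the top of the profile: the transition state lies at 24% of the stretch of the path in which the bonds change. As to its character, judged by how far the bond changes have come, the transition state is early. On the question of the two new bonds, at the transition state, C5-C3 and C1-C7 are about equally far along.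

Next, move on toward the product side and check the same two distances and their bond orders again, along with the energy. Further on, at 77% of the stretch of the path in which the bonds change the electronic energy at B3LYP-D3(BJ)/def2-SVP in the gas phase is 44.6 kcal/mol below the complex of the two partners, with C1-C7 at 1.97 Å (bond order 0.78), C5-C3 at 1.68 Å (0.92).

Is there any resting place between these points? According to the computed profile, the path has a single stage.

What remains is the height of the climb itself. The path's own top corresponds to a 3.3 kcal/mol barrier in electronic energy above the complex of the two partners at B3LYP-D3(BJ)/def2-SVP in the gas phase. A second evaluation of the energy on the same geometries yields a 4.5 kcal/mol barrier in electronic energy above the complex of the two partners at ωB97M-V/def2-TZVP//B3LYP-D3(BJ)/def2-SVP in the gas phase.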